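The forecaster thought first of a cycloaddition in which the furan ring would serve as the four-carbon partner and the nitroalkene as the two-carbon one. I keep that thought in view and read the structures myself.

Naming comes before anything else: partner A is `Br[c:2]1[cH:4][cH:1]o[cH:7]1`, which bears C1, C2, C4 and C7, and partner B is `CO/[CH:8]=[CH:3]/[N+](=O)[O-]`, which bears C3 and C8. Partner A is a five-membered ring with one oxygen. C1 and C7 both sit next to that oxygen. C2 carries the bromine and is joined to C7. C4 lies between C2 and C1. In partner B, C8 carries the methoxy group and C3 carries the nitro group. Two bonds form, C1-C8 and C7-C3. The reacting atoms make a ring of six at the saddle point, and the arrangement is endo.

Now the reasoning toward the lengths. The forecaster reasoned that the ring oxygen would push electron density onto C1 and C7. It reasoned that the nitro group on C3 would withdraw and that the methoxy group on C8 would donate. The forecaster concluded that C8 should carry the strongest electrophilic character of the alkene, damped somewhat by the methoxy group. It thought that the bromine on C2 would pull inductively and slow the C7 end. So the forecaster expected C1-C8 to be the shorter of the two new bonds at the transition state and C7-C3 the longer.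

Then the height. The forecaster argued that a furan should be a poor diene, since it would pay for giving up the stabilization of its ring. It thought that the methoxy group would weaken the nitroalkene as a partner. It expected the cost of bringing two molecules together to come on top, so the barrier should be fairly high for a cycloaddition.

Then the place of the saddle point. The forecaster assumed a mildly exergonic reaction, so the transition state should be neither early nor very late. With one bond advanced and the other still long, it guessed central.

I commit to that and turn to the optimised structure. I start with the bond to the ring carbon whose neighbour carries only hydrogen, and the saddle point has C1-C8 at 1.91 Å at the transition state. For this distance, the forecast of 2.15 Å for C1-C8 was 0.24 Å too long. I go on to the second new bond, and I find C7-C3 at 2.26 Å. The forecast of 2.55 Å for C7-C3 was 0.29 Å too long.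

How far have the two bonds come? One convention is needed here: by bond order is meant the Wiberg bond order in the IAO basis, by charge the IAO charge, at B3LYP-D3(BJ)/def2-SVP. With that settled, C1-C8 stands at 59% of its change in bond order at the transition state, and C7-C3 stands at 38% of its change in bond order. As a mean, the two forming bonds have made 48% of their change in bond order on average. On where the saddle point lies, the blind forecast that the transition state would be central holds: the saddle point is central.

What about the flow of electrons between the two molecules? In the computed structure partner A has given up 0.18 e of charge at the transition state.

Only the energy is left. A second convention: energies are given in free energy (harmonic, 1 atm) at ωB97M-V/def2-TZVP//B3LYP-D3(BJ)/def2-SVP in the gas phase, unless something else is named, and a barrier is counted from the separated molecules. Product against starting molecules, the calculation finds a reaction energy of 5.2 kcal/mol in free energy (harmonic, 1 atm) between the separate, relaxed molecules of the two sides at ωB97M-V/def2-TZVP//B3LYP-D3(BJ)/def2-SVP in the gas phase. The climb itself comes out as a barrier of 38.8 kcal/mol in free energy (harmonic, 1 atm) above the separated molecules at ωB97M-V/def2-TZVP//B3LYP-D3(BJ)/def2-SVP in the gas phase. Set against that number, the blind forecast of 27.0 kcal/mol for the barrier in free energy (harmonic, 1 atm) above the separated molecules at ωB97M-V/def2-TZVP//B3LYP-D3(BJ)/def2-SVP in the gas phase was 11.8 kcal/mol too low.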